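Bonds to make and break, reading `c1ccc(-[c:4]2nc[cH:1][n:7][n:6]2)cc1.CS[C:9]#[CH:2]>>CS[c:9]1[cH:1]cn[c:4](-c2ccccc2)[cH:2]1.[N:7]#[N:6]`: C4-C2 and C1-C9 form, C4-N6 and N7-C1 break. As drawn, from left to right, this step is a Diels-Alder reaction of a triazine or pyridazine with an alkyne in which dinitrogen leaves in the same kinetic step. From the saddle point the path followed at this level leads down to the aromatic ring and dinitrogen and passes the bicyclic adduct's geometry without stopping at a minimum.

The triazine is a six-membered ring with three nitrogens. N6 and N7 are neighbours, and the third nitrogen, which carries no label, is bonded to C4. C4 bears a phenyl group and C1 bears a hydrogen. Going round the ring one way, C4 reaches C1 through N6 and N7; going the other way, it reaches C1 through the unlabelled nitrogen and an unlabelled carbon with its hydrogen. The alkyne is a terminal one: C2 bears a hydrogen, C9 bears a methylthio group through sulfur, and C2-C9 is the triple bond. The pairing as drawn joins phenyl-bearing C4 to the hydrogen-bearing end C2, and hydrogen-bearing C1 to the sulfur-bearing end C9. With C4-N6 and N7-C1 broken, N6 and N7 leave the ring as dinitrogen, held by a triple bond, while C2-C9 drops from a triple bond to an aromatic ring bond. What is new in the product is a pyridine ring of six atoms: C4, C2, C9, C1, the unlabelled carbon and the unlabelled nitrogen. C4 now bears its phenyl group right beside the ring nitrogen, C9 bears the methylthio group across the ring from that nitrogen, and C1 and C2 each bear a hydrogen on either side of C9.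

Both barriers are electronic energies in the gas phase, counted from the separated molecules, on geometries from B3LYP-D3(BJ)/def2-SVP. This step's barrier reads 28.9 kcal/mol at B3LYP/def2-SVP and 19.2 kcal/mol at B3LYP-D3(BJ)/def2-SVP, a move by -9.7 kcal/mol. In its class the 296 steps computed alike have a median move of -10.0 kcal/mol; between -11.9 kcal/mol and -8.5 kcal/mol fall eight of ten moves: this step lies inside that span. The class's median added to the barrier at B3LYP/def2-SVP estimates the barrier at B3LYP-D3(BJ)/def2-SVP for a next step computed alike, 1.9 kcal/mol being the allowance: among the steps counted the allowance covered eight of ten or more. With no median added, this step's two barriers, 28.9 kcal/mol and 19.2 kcal/mol, are 9.7 kcal/mol apart; after the median is added the sum, 18.9 kcal/mol, stands 0.3 kcal/mol away, within the allowance. This step is one of the 296 steps counted.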